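On the left, the carbene `C[O:9][C:4]CC(F)F` has two groups on its reacting carbon C4: a methoxy group, bonded through O9, and a methylene group whose next carbon bears two fluorines and one hydrogen. Its partner, methylsilane `C[SiH3:1]`, has a methyl group and three hydrogens on Si1, and one of those hydrogens is named H1. On the right stands one molecule, `C[O:9][C@@H:4](CC(F)F)[SiH2:1]C`. As drawn, from left to right, this step is an insertion of a singlet carbene into the Si-H bond of a hydrosilane. Two bonds form: C4-Si1 and C4-H1. Si1-H1 breaks, and H1 passes from Si1 to C4. In the product, C4 carries four groups: the methoxy group, the fluorinated chain, the methylsilyl group and the former H1. These four differ from one another, which makes C4 a stereocentre, and the product is drawn as one configuration. Si1 ends up with two hydrogens beside its methyl group and C4.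

Each reaction energy is taken between the separate, relaxed molecules of the two sides; the energies are electronic, in the gas phase; the geometries come from B3LYP-D3(BJ)/def2-SVP and stay the same at both levels. The reaction energy of this step is -69.1 kcal/mol at B3LYP-D3(BJ)/def2-SVP, -65.0 kcal/mol at ωB97M-V/def2-TZVP, a shift of +4.1 kcal/mol. Among the 39 steps counted for this class, the shift has its median at +2.9 kcal/mol; +1.6 kcal/mol to +3.8 kcal/mol holds eight of ten; among those counted, this step lies over that span. On a further step of the class, the class's rule gives that step's reaction energy at ωB97M-V/def2-TZVP as the one at B3LYP-D3(BJ)/def2-SVP plus 2.9 kcal/mol, with a margin of 1.3 kcal/mol, that span's farthest reach from its median; it is the shift's spread that the margin measures: how near either level comes to the true value is another matter. Worked on this step, -69.1 kcal/mol plus 2.9 kcal/mol makes -66.2 kcal/mol; the calculation at ωB97M-V/def2-TZVP has -65.0 kcal/mol, a gap of 1.2 kcal/mol, inside the margin; since the margin is the span's longer side, a step beyond the end nearer the median can still lie inside it.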